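Every bond persists on both sides of this step: the imidazole ring with its phenyl group, the pyrazoline ring with its phenyl group and its stereocentre, and the amide link that joins the two rings.

`[NH:6]([C:4]([C:7]1=[N:9]NC[C@H]1c1ccccc1)=[O:2])[c:1]1[nH:8]cc(-c2ccccc2)[n:3]1`

Atom C4 carries the carbonyl oxygen O2 and is bonded to C7 of the pyrazoline ring, while N6 carries H6 and the imidazole carbon C1. H8 sits on an imidazole nitrogen, and N9 is the imine nitrogen of the pyrazoline ring. The moving part is C4-N6. The step is a rotation about the bond from carbon to nitrogen of an N-aryl amide. In the form it leaves H6 stands on the side of O2, and in the form it reaches C1 does. Behind the energies and coordinates stands OrbMol v2, a neural network potential.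

The forecaster, working from the drawing alone, took the start for the normally disfavoured cis amide, crowded between the two rings, with perhaps some relief from a contact between H8 and N9. It judged the end, the usual trans amide, clearly better: H8 could donate to O2 through a tight ring, H6 lay next to N9 in a weak contact, the clash was gone and the dipoles paired more favourably. It therefore anticipated a strongly downhill change, built from the intrinsic amide preference and a better hydrogen bond, minus what the start recovered from its own contact. At the saddle it pictured the nitrogen lone pair leaving the carbonyl and N6 turning pyramidal. The electron-rich imidazole, it reasoned, competed for that lone pair and weakened the amide resonance, while the electron-poor acyl carbon bearing the imine pushed slightly the other way. Counted from the higher cis start, with its contact lost, the barrier looked moderate to it. It also took the axis bond to lose its double-bond character and stretch at the saddle.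

The calculation followed the path from minimum through saddle point to minimum, and its energies come first. Barriers start from the starting minimum, as gas-phase electronic energy. Rotation in this direction costs a 15.5 kcal/mol barrier. The barrier comes from one initial conformer. The forecast of 13.5 kcal/mol for the barrier ended up 2.0 kcal/mol too low. The second minimum sits 8.2 kcal/mol below the first. The same profile gives 23.7 kcal/mol for the reverse step. On the end minus the start the forecaster offered -7.0 kcal/mol, which is 1.2 kcal/mol too high. The potential aims to copy ωB97M-V/def2-TZVPD.

The geometry follows, beginning with the bonds around the carbonyl carbon. C4-N6 is 1.37 Å in the form it leaves, 1.45 Å in the transition state and 1.36 Å in the form it reaches. The guess for the axis at the transition state, 1.44 Å, was 0.01 Å too short. C4-C7 passes from 1.49 Å in the form it leaves to 1.47 Å at the transition state and to 1.48 Å in the form it reaches. The shape at the amide nitrogen tells how the turn is carried. At the saddle point the angle sum at N6 comes to about 335°; it is 358° in the form it leaves and 360° in the form it reaches. At the saddle point H6 and C1 straddle the carbonyl plane and lean toward O2. The torsions trace the same three points. The dihedral angle O2-C4-N6-H6 is about 5° in the form it leaves, 66° at the transition state and about 180° in the form it reaches. In the form it leaves the dihedral angle O2-C4-N6-C1 is about 165°, at the transition state -59°, in the form it reaches about 0°. The imidazole ring takes part as well. A turn about N6-C1 comes with the motion; in the form it leaves the tilt about N6-C1, counted from flat, is about 30°, at the transition state about 55°, in the form it reaches about 0°. Two contacts of H8 complete the picture, one with the carbonyl oxygen and one with the imine nitrogen. At the saddle point the distance H8···O2 measures 3.5 Å; it is 4.3 Å in the form it leaves and 2.1 Å in the form it reaches. The contact H8···N9 passes from 1.9 Å in the form it leaves to 3.4 Å in the transition structure and to 5.0 Å in the form it reaches. Just one of the two paths over the top was computed.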